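In `c1cncc([C:4]2=[CH:9][CH2:3][C:2](=[O:7])[CH2:8]2)c1>>[O+:7]#[C-:2].c1cncc([C:4]([CH:9]=[CH2:3])=[CH2:8])c1`, the bonds that have to be broken are C3-C2 and C8-C2, and the order of C3-C9, C4-C8 and C2-O7 has to be built up. As drawn, from left to right, this step is a cheletropic loss of carbon monoxide from a cyclic ketone to a diene. The reactant's five-membered ring runs from C2 through C3, C9, C4 and C8 and back to C2. C2 is the carbonyl carbon: it carries O7 through a double bond and has C3 and C8 as its two ring neighbours. C3 and C8 are methylene carbons, each with two hydrogens. C9 bears one hydrogen and is joined to C4 by the ring's carbon-carbon double bond. C4 bears no hydrogen; it carries the pyridine ring, attached through a carbon that has one ring carbon between it and the nitrogen. The ketone is therefore unsymmetrical: C3 stands next to the hydrogen-bearing alkene carbon, and C8 stands next to the alkene carbon with the pyridine ring. None of the pyridine's bonds changes in the drawn reaction. Of the two products, carbon monoxide consists of C2 and O7, drawn with a formal negative charge on C2 and a formal positive charge on O7, and C2-O7 rises to a triple bond. The other product is an open-chain diene: C3-C9 rises to a double bond, C4-C8 rises to a double bond and C9-C4 drops to a single bond, with C3 and C8 as its methylene ends and the pyridine ring on the inner carbon C4. Gas phase, electronic energies, barriers from the reactant at its lowest located minimum; the geometries come from B3LYP-D3(BJ)/def2-SVP. +2.1 kcal/mol: by so much this step's barrier moves from M06-2X/def2-TZVP, 54.2 kcal/mol, to ωB97M-V/def2-TZVP, 56.3 kcal/mol. Of its class 378 steps are computed alike: for them that move has a median of +2.4 kcal/mol, and eight of ten lie between +2.0 kcal/mol and +2.7 kcal/mol: this step lies inside that span. The barrier at M06-2X/def2-TZVP with the class's median added came within 0.4 kcal/mol of the barrier at ωB97M-V/def2-TZVP in eight of ten or more of these steps: allow for as much on a next step of the class. Tried on this step: 56.6 kcal/mol expected, 56.3 kcal/mol found at ωB97M-V/def2-TZVP: off by 0.3 kcal/mol, inside the allowance.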